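`O=[C:6]1[O:3][CH2:5][NH:1]1`

One hydrogen on C5 is exchanged for a methyl group, and nothing else is touched. The hydrogen member starts from `O=[C:6]1[NH:1][CH2:5][O:3]1`, the methyl member from `C[CH:5]1[NH:1][C:6](=O)[O:3]1`. Each is a ring of four atoms, N1, C6, O3 and C5, with a carbonyl oxygen standing outside the ring on C6.

What has to happen is read off the drawn reaction, `O=[C:6]1[O:3][CH2:5][NH:1]1>>[NH:1]=[CH2:5].O=[C:6]=[O:3]`. N1-C6 breaks and C5-O3 breaks. Two fragments leave: an imine built from N1 and C5, and carbon dioxide built from C6 and O3. In the methyl member the same two bonds break, and the imine is `[H]/N=C\C`.

Where does the new group sit relative to all this? C5 is itself a reacting atom. It gives up its bond to O3 and keeps its bond to N1. The group therefore stands directly on an atom that parts with a bond, and two bonds away from C6.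

That leaves several things open. How high is the barrier in each member? Does the bond at the substituted carbon behave differently from the bond across the ring? Does the step end at a different energy?

Before any energy is named, its convention has to be fixed: barriers are counted from the minimum at the reactant end of the path; unless something else is named they are given in electronic energy, in the gas phase, at ωB97M-V/def2-TZVP//B3LYP-D3(BJ)/def2-SVP. With that settled, the calculation finds that going from the hydrogen member to the methyl member lowers the barrier in electronic energy above the minimum at the reactant end of the path at ωB97M-V/def2-TZVP//B3LYP-D3(BJ)/def2-SVP in the gas phase by 4.4 kcal/mol, from 38.2 kcal/mol to 33.8 kcal/mol.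

A sceptic now asks what the saddle points look like, and a yardstick for bond change is needed: bond orders are Wiberg bond orders in the IAO basis, at B3LYP-D3(BJ)/def2-SVP. In each member the reacting atoms form a ring of four atoms at the saddle point.

The methyl group stands on C5. The bond to ask about at once is C5-O3, set against N1-C6 on the other side of the ring. For the parent compound, at the transition state of the hydrogen member, C5-O3 is further along than N1-C6. With the methyl group in place, at the transition state of the methyl member, C5-O3 is further along than N1-C6.

How far has each breaking bond come, and how evenly do the two change? Set side by side, the two members are about the same in the mean share of their change in bond order that the two breaking bonds have made, the share of its change in bond order that N1-C6 has made, the share of its change in bond order that C5-O3 has made and the synchronicity, all at the transition state. Where along the path does the saddle point lie? By the computed bond orders, the transition state is central in both members.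

Where does the step end? At the product side, the reaction energy in electronic energy between the minima at the two ends of the path at ωB97M-V/def2-TZVP//B3LYP-D3(BJ)/def2-SVP in the gas phase for the hydrogen member, -11.0 kcal/mol, and that for the methyl member, -10.6 kcal/mol, are about the same.

One more check remains: what do the barriers look like at the level of the geometries themselves? There the hydrogen member has a barrier of 35.0 kcal/mol in electronic energy above the minimum at the reactant end of the path at B3LYP-D3(BJ)/def2-SVP in the gas phase for the hydrogen member. The methyl member has a barrier of 30.9 kcal/mol in electronic energy above the minimum at the reactant end of the path at B3LYP-D3(BJ)/def2-SVP in the gas phase for the methyl member.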